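In `CC[O:2][C@:5]1(CC(=O)OC)[N:3]=[N:4]1>>CC[O:2][C:5]CC(=O)OC.[N:3]#[N:4]`, C5 carries an ethoxy group through O2 and a methylene group that leads on to a methyl ester, and it is also bonded to N3 and N4. The two nitrogens are drawn with a double bond between them, and neither bears a substituent. The ring of the reactant has three members, one carbon and two nitrogens. As drawn, from left to right, this step is a loss of dinitrogen from a diazirine to a carbene. On the right-hand side, C5 still holds O2 and the methylene group, while N3 and N4 stand apart as a molecule of their own, drawn with a triple bond. Two bonds must break, C5-N3 and C5-N4. Do these two bonds stretch alike on the way to the saddle point? What happens meanwhile to N3-N4 and to O2-C5?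

The ring has C5-N3 measuring 1.45 Å at the reactant end of the path and C5-N4 measuring 1.47 Å. The optimised saddle point shows 1.72 Å for C5-N3 and 2.03 Å for C5-N4 at the transition state. It has a single imaginary frequency of 503i cm-1. How do the two bonds share the motion in that mode? C5-N3 makes up 42% of the stretching of the two breaking bonds in the imaginary mode, and C5-N4 makes up 58% of the stretching of the two breaking bonds in the imaginary mode.

The charges are IAO charges and the bond orders are of Wiberg's kind, in the IAO basis, at B3LYP-D3(BJ)/def2-SVP. How far has each bond come in these terms? The saddle point has a bond order of 0.67 for C5-N3 at the transition state and a bond order of 0.50 for C5-N4. C5-N3 has covered 29% of the way to its product bond order, and C5-N4 has covered 46% of the way to its product bond order. The two remaining bonds in question show a bond order of 2.33 for N3-N4 and a bond order of 1.29 for O2-C5. What happens to the charge on the ring carbon? The calculation has C5 with a charge of 0.34 e at the reactant end of the path and C5 with a charge of 0.17 e at the transition state.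

Where does the saddle point lie between reactant and product? The path runs in one stage. The two breaking bonds have made 38% of their change in bond order on average at the transition state, and the transition state is early.

For the energetics, energies are given in electronic energy with zero-point energy at ωB97M-V/def2-TZVP//B3LYP-D3(BJ)/def2-SVP in the gas phase and a barrier is counted from the minimum at the reactant end of the path, unless something else is named. How high is the climb to this saddle point? The calculation gives a 27.4 kcal/mol barrier at ωB97M-V/def2-TZVP//B3LYP-D3(BJ)/def2-SVP in the gas phase, in electronic energy with zero-point energy, above the minimum at the reactant end of the path. Does a continuum medium around the molecule move this barrier? Going from the gas phase to the SMD (solvation model based on density) continuum model of acetonitrile at B3LYP-D3(BJ)/def2-SVP, in electronic energy, moves the barrier, counted from the reactant at its lowest located minimum, by 0.2 kcal/mol: the two values count as about the same. Where does the step end? The two products lie at a -7.1 kcal/mol reaction energy at ωB97M-V/def2-TZVP//B3LYP-D3(BJ)/def2-SVP in the gas phase, in electronic energy with zero-point energy, between the minima at the two ends of the path.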